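The carbons whose bonds change carry their atom labels in this drawing: `[H]/N=[CH:3]/[CH2:8]C>>C[CH:8]=[C:3]=N.[H][H]`. A hydrogen-hydrogen bond forms, two carbon-hydrogen bonds break and a carbon-carbon single bond becomes a double bond: this step and the other members of its class, steps that start from one molecule, taken from two public data sets and computed anew, share this pattern of bonds. The sorting looks at the changing bonds and at which of them share an atom, at nothing beyond in the molecule; the members hold up to 9 non-hydrogen atoms.

Here H3-H8 has to be made, and C8-H8 and C3-H3 have to be broken. The starting material is the imine of propanal, a chain of three carbons with a nitrogen at one end. C3 is the imine carbon: it carries H3 and a double bond to the nitrogen, and that nitrogen bears one hydrogen of its own. C8 is the carbon next door, joined to C3 by the single bond C8-C3. Besides H8, C8 bears a second hydrogen and a methyl group. No reagent or second molecule is drawn on the left: the two hydrogens that pair up in H3-H8 belong to the imine itself, one on each of these neighbouring carbons.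

The step gives two molecules. One is dihydrogen, made of H3 and H8. The other is a ketenimine: C8-C3 is now a double bond, C3 bears no hydrogen and has double bonds on both sides, to C8 and to the nitrogen, and C8 has one hydrogen and the methyl group. At the saddle point, H3, C3, C8 and H8 form a ring of four atoms.

B3LYP-D3(BJ)/def2-SVP for energies, geometries and harmonic frequencies alike, an ideal gas at 298.15 K and 1 atm; in this class one molecule passes through the saddle point, and barriers count from the minimum at the reactant end of the path. Zero-point energy, thermal enthalpy and entropy all change on the way up; the first two changes, and minus the temperature times the third, make the electronic barrier a free energy of activation. This step's barrier: 93.8 kcal/mol in electronic energy, 86.7 kcal/mol in free energy; the correction is -7.1 kcal/mol. A lone molecule gives up neither its translation nor much of its rotation on the way up, so the entropy term stays small: -0.1 kcal/mol. The class is counted over 87 steps: their median correction is -6.6 kcal/mol, and four in five of them fall between -7.8 kcal/mol and -5.6 kcal/mol; the step told here lies inside that range. The rule to carry over: electronic barrier less 6.6 kcal/mol gives the barrier in free energy, within 1.2 kcal/mol for at least four in five counted steps. What the median correction gives here, 87.2 kcal/mol, misses the computed 86.7 kcal/mol by 0.5 kcal/mol: inside the margin.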